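`O=[S@:4]1[CH2:3][C:2](c2ccc(Br)cc2)=[CH:7][CH2:8][O:1]1>>O=[S:4]=[O:1].Brc1ccc([C:2](=[CH2:3])[CH:7]=[CH2:8])cc1`

`O=[S@@:4]1[CH2:3][CH:2]=[CH:7][CH2:8][O:1]1>>O=[S:4]=[O:1].[CH2:3]=[CH:2][CH:7]=[CH2:8]`

The two reactions drawn here belong to one class: read from left to right, each is a retro-hetero-Diels-Alder loss of sulfur dioxide from a sultine to a diene.

Same in both the 4-bromophenyl member and the hydrogen member: the sultine is a six-membered ring running O1, S4, C3, C2, C7, C8 and back to O1. S4 carries one further oxygen, double-bonded and outside the ring, and the only carbon-carbon double bond joins C2 and C7. C3 and C8 are the two methylene carbons of the ring. Two bonds break, C3-S4 and C8-O1, and no bond forms between atoms that start out unbonded. C3-C2 rises to a double bond, C7-C8 rises to a double bond, C2-C7 drops to a single bond, and O1-S4 rises to a double bond. The reacting atoms form a ring of six atoms at the transition state, endo in both members.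

The one changed group sits on C2: a 4-bromophenyl group in the 4-bromophenyl member, a plain hydrogen in the hydrogen member. C2 is an end of neither breaking bond, but it is directly bonded to C3, which is.

Products: sulfur dioxide, built from S4, O1 and the oxygen already on S4, plus an open-chain diene C3, C2, C7, C8 with methylene ends at C3 and C8. The 4-bromophenyl member's diene keeps its 4-bromophenyl group on C2; the hydrogen member gives butadiene.

The energies at both levels rest on the geometries optimised at B3LYP-D3(BJ)/def2-SVP; the kind of energy and the medium stay the same throughout: electronic energy, in the gas phase; for either member a barrier is the height above the reactant at its lowest located minimum; gaps of 1.0 kcal/mol or less are left uncalled.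

At B3LYP-D3(BJ)/def2-SVP one finds a barrier of 18.8 kcal/mol for the 4-bromophenyl member and of 21.5 kcal/mol for the hydrogen member: the 4-bromophenyl member has the lower one, by 2.7 kcal/mol.

The 4-bromophenyl member comes to a barrier of 14.0 kcal/mol at B3LYP-D3(BJ)/def2-TZVP, the hydrogen member to one of 16.7 kcal/mol; the gap is 2.7 kcal/mol, and the lower barrier is the 4-bromophenyl member's.

Set against B3LYP-D3(BJ)/def2-SVP, B3LYP-D3(BJ)/def2-TZVP moves the 4-bromophenyl member's barrier by -4.8 kcal/mol and the hydrogen member's by -4.8 kcal/mol; the gap, the hydrogen member's barrier less the 4-bromophenyl member's, stays at +2.7 kcal/mol: no move, to the tenth.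

With 240 pairs of 221 reactions of this class counted, barriers move by 4.4 kcal/mol in the median, gaps by 0.3 kcal/mol, each taken without its sign; in eight of ten pairs the gap moves by 1.0 kcal/mol at most; 117 of the pairs have a gap that is called at B3LYP-D3(BJ)/def2-SVP: at B3LYP-D3(BJ)/def2-TZVP the order is kept in 105 of these, turned round in none and too close to call in 12; the count holds this pair too.

Turning to a further pair of the class, take the gap at B3LYP-D3(BJ)/def2-SVP as the estimate of the gap at B3LYP-D3(BJ)/def2-TZVP, usually to within 1.0 kcal/mol; against a gap's 0.3 kcal/mol, a barrier's own median move is 4.4 kcal/mol: twice as much or more; what is counted is how the change of level carries through a pair, not the error of either level.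

Worked on this pair: a move of 0.0 kcal/mol, within the 1.0 kcal/mol that eight of ten keep; the order of the two holds, with the 4-bromophenyl member the lower at B3LYP-D3(BJ)/def2-SVP as at B3LYP-D3(BJ)/def2-TZVP.

How often such an estimate holds was counted on some computed cases of the class; for further cases it may hold less often.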